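Question: which bonds change along the path from the two reactants to the ring product, in what order, and how high is the barrier?

The answer begins at the reactant end of the path, with the two partners as drawn: `c1csc([C:3]#[N+:1][O-:4])c1.CC/[CH:8]=[CH:9]/C=O>>CC[C@@H:8]1[C:3](c2cccs2)=[N:1][O:4][C@H:9]1C=O`.

The step drawn here, read from left to right, is a 1,3-dipolar cycloaddition of a nitrile oxide to an alkene.

On the left, C3 carries the thiophene ring and stands in a triple bond to N1, and N1, with a formal positive charge, carries O4, with a formal negative charge. In the second molecule C8 carries the ethyl group, C9 carries the aldehyde group, and a double bond joins C8 to C9. On the right, C3, N1, O4, C9 and C8 make up a five-membered ring. Two bonds form, C3-C8 and O4-C9. C8-C9 drops to a single bond, and C3-N1 drops to a double bond. The ethyl group stays on C8, the aldehyde group stays on C9 and the thiophene ring stays on C3. The calculation has the transition state s-cis: the oxygen of the carbonyl group on C9 lies on the same side of its bond to C9 as the double bond C8-C9.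

Here the level is B3LYP-D3(BJ)/def2-SVP in the gas phase, energies are told in electronic energy and a barrier is measured from the complex of the two partners, save where something else is named. By bond order is meant the Wiberg bond order in the IAO basis, by charge the IAO charge.

The atoms to watch are C3 with C8 and O4 with C9. 26% of the way along the stretch of the path in which the bonds change, the electronic energy at B3LYP-D3(BJ)/def2-SVP in the gas phase lies 14.9 kcal/mol above the complex of the two partners; C3-C8 measures 2.20 Å (bond order 0.26), O4-C9 measures 2.40 Å (0.15).

Where does the transition state lie? The transition state comes at 33% of the stretch of the path in which the bonds change. In the calculation the climb to it comes to a barrier of 15.2 kcal/mol above the complex of the two partners, in electronic energy at B3LYP-D3(BJ)/def2-SVP in the gas phase, and beside it stands a barrier of 17.4 kcal/mol above the complex of the two partners, in electronic energy at ωB97M-V/def2-TZVP//B3LYP-D3(BJ)/def2-SVP in the gas phase.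

How far have the two forming bonds come at the transition state? The two forming bonds have made 28% of their change in bond order at the transition state, on average: by that measure (under 40% early, over 60% late) it is early; where it lies on the way, in per cent of the stretch, is another measure.

Do the two forming bonds change together or one after the other? Along the path C3-C8 changes before O4-C9. In numbers, C3-C8 is half changed at 42% of the stretch of the path in which the bonds change, and O4-C9 is half changed at 60% of that stretch. The path runs in one stage.

The same pairs of atoms come up once more, C3 with C8 and O4 with C9. 77% of the way along the stretch of the path in which the bonds change, the electronic energy at B3LYP-D3(BJ)/def2-SVP in the gas phase lies 5.6 kcal/mol below the complex of the two partners; C3-C8 measures 1.60 Å (bond order 0.89), O4-C9 measures 1.90 Å (0.64). From the point at 77% of that stretch the energy has 25.2 kcal/mol yet to fall to the minimum at the product end of the path. The calculation gives a -30.8 kcal/mol reaction energy between the minima at the two ends of the path, in electronic energy at B3LYP-D3(BJ)/def2-SVP in the gas phase. This step's reaction energy is better taken from ωB97M-V/def2-TZVP, which on the same geometries gives -41.7 kcal/mol.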